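How high is the barrier for this cobalt hydride? We put the step on the board: `[CoH:1]<-1(<-[CH2:2]=[CH:4]1CCCCCC#CC#C/C(O)=C/C(C)=O)(<-[C-]#[O+])(<-[P:3](C)(C)C)<-[C-]#[O+]>>[Co:1](<-[P:3](C)(C)C)(<-[C-]#[O+])([CH2:2][CH2:4]CCCCCC#CC#C/C(=C/C(C)=O)O)<-[C-]#[O+]`. An arrow shows a ligand atom that lends electrons to the metal, and neighbouring carbons with arrows are held side-on as one unit. Reading the metal, we find H1 on Co1, the alkene held through C2 and C4, and a chain on C4 that carries alkynes and ends in an enol ketone. The ligands of Co1 at the start include trimethylphosphine and two carbon monoxide ligands. On Co1, P3 starts beside H1, and the alkene starts lined up with the bond from Co1 to H1. The step is an insertion of an alkene into a cobalt-hydrogen bond that gives the linear alkyl. C4-H1 forms, and Co1-H1 and Co1-C4 pass into an agostic contact. The source of structures and energies is OrbMol v2 (a neural network potential); OrbMol v2 approximates ωB97M-V/def2-TZVPD, and a small network trained at this level on like steps corrected geometries and energies alike. The complex was taken as a singlet throughout. The earlier and later steps of the cycle were not calculated. Forms with the ligands rearranged were not computed.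

The forecaster saw the structures, the type of step, the method and a remark on the start, and no number. The forecaster counted an electron-rich, fully saturated cobalt centre that gave up coordination as H1 moved onto C4 and C2 stayed on the metal as a primary alkyl, with a hydrogen on C4 able to partly fill the vacant site. Hydrogen was judged to move easily, its spherical orbital bonding in several directions at once, and the alkene's alignment left little reorganisation to do, which pointed to a small barrier. The phosphine was taken as a strong donor that enriched the hydride and helped it migrate, yet it also strengthened back-donation to the alkene and added crowding, and these effects were thought roughly to offset each other. The chain on C4 was treated as remote and flexible, its alkynes and enol-ketone unit too far off to matter electronically, though its alkyl substitution slightly hindered delivery to C4. Trading a cobalt-hydrogen bond and an alkene pi bond for a cobalt-carbon bond and a carbon-hydrogen bond, with coordination lost and agostic help gained, looked mildly downhill. A low barrier and mild exothermicity suggested a fairly central, slightly early saddle point, with C4-H1 still long and Co1-H1 only modestly stretched.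

Now we turn to the calculation. The scale is gas-phase electronic energy, from the starting form. We find a barrier of 3.7 kcal/mol. The path began from a single initial conformer. The second minimum sits 2.5 kcal/mol below the first, and we read a barrier of 6.2 kcal/mol for the way back. Electronic energies contain no zero-point energy, and a hydrogen moves in this step.

We write the lengths beside each point on the board, starting with the hydrogen on the metal. At the outset Co1-H1 is 1.48 Å, at the top 1.51 Å, at the finish 1.75 Å. C4-H1 is 1.60 Å at the top and 1.17 Å at the finish, and C4-C2 is 1.36 Å at the outset, 1.40 Å at the top and 1.50 Å at the finish. Co1-C4 stands at 2.15 Å at the top, against 2.24 Å at the outset and 2.23 Å at the finish. Co1-C2 passes from 2.07 Å at the top to 1.96 Å at the finish, and at the top Co1-P3 reads 2.19 Å; it is 2.16 Å at the outset and 2.21 Å at the finish. The angle Co1-H1-C4 measures 88° at the top. The drawing leaves it out, but at the end H1 and C4 are still held by Co1, an agostic contact.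

Setting these readings beside the forecast, we take the energies first. On the barrier the forecaster gave 8.0 kcal/mol, which is 4.3 kcal/mol too high, and for the end minus the start the guess came to -5.0 kcal/mol, 2.5 kcal/mol too low. For C4-H1 in the transition state the forecast was 1.62 Å, 0.02 Å too long, and the guess for Co1-H1 at the transition state, 1.53 Å, turned out 0.02 Å too long. Which carbon ends on cobalt was set by the drawing and not found by the calculation.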